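In `CS[C:7](=[S:8])[O:5][c:9]1ccccc1-c1cccc(Cl)c1>>CS[C:7]([S:8][c:9]1ccccc1-c1cccc(Cl)c1)=[O:5]`, the left-hand molecule has a benzene ring whose carbon C9 carries O5, and the ring carbon next to C9 carries a second benzene ring. The step drawn here, read from left to right, is a 1,3 shift of an aryl group from oxygen to sulfur in O-aryl thiono compounds. That second ring has a chlorine at the position meta to the link between the two rings. O5 is joined by single bonds to C9 and to C7. C7 carries three groups: S8 by a double bond, O5 by a single bond, and a methylthio group, a sulfur bearing a methyl, by a single bond. S8 has C7 as its one partner in the reactant. Counted along the chain, S8 stands three bonds from C9: S8 to C7, C7 to O5, O5 to C9. Both sides of the arrow have the same atoms, and this is one molecule turning into an isomer of itself. At the ring carbon, C9-O5 breaks and C9-S8 forms. In the chain, O5-C7 rises to a double bond, and C7-S8 drops to a single bond. New in the product is a carbonyl group at C7, with O5 as its oxygen, and a sulfur link to the ring: C9 now bears S8, and S8 bridges C9 and C7. Barriers from the reactant at its lowest located minimum, in electronic energy, in the gas phase, on geometries optimised at B3LYP-D3(BJ)/def2-SVP. This step's barrier is 40.6 kcal/mol at B3LYP-D3(BJ)/def2-SVP and 42.4 kcal/mol at ωB97M-V/def2-TZVP: it moves by +1.8 kcal/mol. In its class 253 steps are computed alike, median move +1.6 kcal/mol; the middle eight tenths reach from +1.0 kcal/mol to +2.2 kcal/mol: this step lies inside that span. For a next step of this class computed alike, add the class's median to its barrier at B3LYP-D3(BJ)/def2-SVP and allow 0.6 kcal/mol either way for the barrier at ωB97M-V/def2-TZVP: among the steps counted the allowance covered eight of ten or more. 1.8 kcal/mol is this step's miss with nothing added, 0.2 kcal/mol its miss with the median added (40.6 kcal/mol gives 42.2 kcal/mol, against 42.4 kcal/mol at ωB97M-V/def2-TZVP); the second is within the allowance. The 253 steps counted include this step.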